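`N#CC/[CH:3]=[CH:5]/[CH2:6][B:8](Cl)Cl>>N#CC[C@H:3]([CH:5]=[CH2:6])[B:8](Cl)Cl`

`CCO/[CH:3]=[CH:5]/[CH2:6][B:8](Cl)Cl>>CCO[C@@H:3]([CH:5]=[CH2:6])[B:8](Cl)Cl`

Each of the two reactions drawn here, read from left to right, is a 1,3-borotropic shift of an allylboron compound.

The single change between the two structures is the group on C3: a cyanomethyl group in the cyanomethyl member, an ethoxy group in the ethoxy member. In the cyanomethyl member a methylene carbon joins C3 to the cyano group; in the ethoxy member an oxygen atom joins C3 to the ethyl group. Each reactant has a double bond between C3 and C5, and C5 is bound to the methylene carbon C6, which carries boron B8 with its two chlorine atoms. In both reactions the B8-C3 bond forms and the B8-C6 bond breaks; in the same step C6-C5 rises to a double bond and C5-C3 drops to a single bond. The varied group thus stands on an atom that gains a bond, and none of its own bonds forms or breaks. Each product has a terminal vinyl group on C3, which also bears hydrogen, the dichloroboryl group and the varied group.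

All barriers here are electronic energies from one level, B3LYP-D3(BJ)/def2-SVP; no structure is optimised anew in the solvent model: the geometries are the gas-phase ones; a barrier means, for both members, the height above the reactant at its lowest located minimum; no lower barrier is named where the two lie within 1.0 kcal/mol.

In the gas phase the barrier is 24.7 kcal/mol for the cyanomethyl member and 28.6 kcal/mol for the ethoxy member: the cyanomethyl member has the lower barrier, by 3.9 kcal/mol.

The cyanomethyl member comes to a barrier of 22.1 kcal/mol in a conductor-like polarizable continuum model of acetonitrile, the ethoxy member to one of 26.3 kcal/mol; the cyanomethyl member's is the lower by 4.2 kcal/mol.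

Going from the gas phase to the conductor-like model of acetonitrile, the barrier of the cyanomethyl member moves by -2.6 kcal/mol, that of the ethoxy member by -2.3 kcal/mol; the gap between the two, counted as the ethoxy member's barrier less the cyanomethyl member's, changes from +3.9 kcal/mol to +4.2 kcal/mol, by 0.3 kcal/mol.

Across 130 counted pairs of 95 reactions in this class, by size, the median move is 2.6 kcal/mol for a barrier and 0.3 kcal/mol for a gap, and eight gaps of ten move by 0.5 kcal/mol or less; where the gap is called in the gas phase, in 88 pairs, the order holds in the conductor-like model of acetonitrile in 82, turns in none and is too close to call in 6; this pair is one of those counted.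

Where a further pair of the class comes in, the gap in the conductor-like model of acetonitrile is usually found within 0.5 kcal/mol of the gap in the gas phase; against a gap's 0.3 kcal/mol, a barrier's own median move is 2.6 kcal/mol: twice as much or more; what is counted is what the change of medium does to a pair's gap, not the error of the continuum model.

The gap of this pair moves by 0.3 kcal/mol, which lies within the 0.5 kcal/mol that covers eight cases of ten; the order of the two holds, with the cyanomethyl member the lower in the gas phase as in the conductor-like model of acetonitrile.

How often such an estimate holds was counted on some computed cases of the class; for further cases it may hold less often.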